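Which groups sit on the reacting atoms in `C[Si:5](C)(C)[C:8](c1c(F)c(F)c(F)c(F)c1F)=[O:1]>>C[Si:5](C)(C)[O:1][C:8]c1c(F)c(F)c(F)c(F)c1F`? On the left, C8 is a carbonyl carbon with three partners: O1 through a double bond, Si5 through a single bond, and a pentafluorophenyl ring through a single bond. Si5 carries three methyl groups beside C8, and O1 carries nothing beyond C8.

As drawn, from left to right, this step is a 1,2-shift of silicon from carbon to oxygen in an acylsilane.

What does the ring look like as drawn? It is a benzene ring joined to the carbonyl carbon through the one ring carbon that bears no fluorine. The other five ring carbons bear one fluorine atom each, two of them on the positions next to the point of attachment. None of the bonds in this ring changes, and the three methyl groups also keep their bonds to silicon.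

Which bonds change, and between which atoms? One molecule stands on each side of the arrow, and the two have the same atoms. One bond forms, one breaks and one changes its order. Si5-C8 breaks. Si5-O1 forms as a new bond. C8-O1 drops to a single bond. Si5 has four single bonds on either side of the arrow, with O1 in the place of C8.

What is new in the product, `C[Si:5](C)(C)[O:1][C:8]c1c(F)c(F)c(F)c(F)c1F`? O1 now links silicon and carbon through two single bonds. C8 now bears two partners, O1 and the ring, and as drawn it carries no hydrogen and no formal charge.

On geometries from B3LYP-D3(BJ)/def2-SVP throughout: electronic energies in the gas phase, with barriers from the reactant at its lowest located minimum.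

Between B3LYP/def2-SVP and B3LYP-D3(BJ)/def2-SVP this step's barrier moves by +1.9 kcal/mol: from 34.5 kcal/mol to 36.4 kcal/mol.

Among the 43 steps of its class computed alike the median move is +1.4 kcal/mol; between +0.5 kcal/mol and +2.1 kcal/mol lie eight of ten: this step lies inside that span.

A next step of this class computed alike: its barrier at B3LYP/def2-SVP plus the class's median, give or take 0.9 kcal/mol, is what to expect at B3LYP-D3(BJ)/def2-SVP: it held in eight of ten or more of these steps.

This step's own sum, 35.9 kcal/mol, misses its barrier at B3LYP-D3(BJ)/def2-SVP by 0.5 kcal/mol: within the allowance; taken as it is, the barrier at B3LYP/def2-SVP misses that at B3LYP-D3(BJ)/def2-SVP by 1.9 kcal/mol; this step is itself among the 43 steps counted.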